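`[H]/N=[C:2]1\CC[NH:9]1.[CH2:8]=[CH2:3]`

Which bonds have to be made and broken between C2, N9, C3 and C8 in `[H]/N=[C:2]1\CC[NH:9]1.[CH2:8]=[CH2:3]>>N=[C:2]1CC[NH:9][CH2:3][CH2:8]1`? The class of this step gathers steps that start from two molecules, drawn from a public data set and recomputed alike, in each of which, as here, a carbon-carbon bond forms, a carbon-nitrogen bond forms, a carbon-nitrogen bond breaks and a carbon-carbon double bond becomes a single bond. Membership goes by the changing bonds and by which of them share an atom, not by what else the molecules bear; the largest member has 10 non-hydrogen atoms.

You can read the changes straight off the labels: C8-C2 forms, C3-N9 forms, N9-C2 breaks, and C3-C8 drops to a single bond. What are the two molecules? One of them, `[H]/N=[C:2]1\CC[NH:9]1`, is a four-membered ring made of C2, two methylene carbons and N9. The other, `[CH2:8]=[CH2:3]`, is ethylene, and you can see that C3 and C8 are its two methylene ends. What sits at the reacting atoms? In the ring, C2 stands between N9 and a methylene carbon, and outside the ring it carries a nitrogen through a double bond, with one hydrogen on that nitrogen. N9 bears one hydrogen and is bonded to the other methylene carbon of the ring. C3 and C8 each carry two hydrogens. How do these atoms meet? At the saddle point, C2, C8, C3 and N9 form a ring of four atoms. And what is new in the product? You now have a six-membered ring in which the two carbons of ethylene stand between C2 and N9: C2 bears C8, and N9 bears C3.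

The geometries come from B3LYP-D3(BJ)/def2-SVP; the barriers, electronic energies in the gas phase, count from the separated molecules. This step's barrier is 56.1 kcal/mol at M06-2X/def2-TZVP and 55.8 kcal/mol at ωB97M-V/def2-TZVP: it moves by -0.3 kcal/mol. That move has a median of -0.9 kcal/mol in its class (217 steps computed alike) and runs from -2.0 kcal/mol to +0.2 kcal/mol in eight of ten: this step lies inside that span. A median move of -0.9 kcal/mol is less than the scatter around it: the allowance counts for more than the median; for a next step of this class computed alike, add the class's median to its barrier at M06-2X/def2-TZVP and allow 1.1 kcal/mol either way for the barrier at ωB97M-V/def2-TZVP: the sum lay that near in eight of ten or more of the steps counted. This step itself: 56.1 kcal/mol at M06-2X/def2-TZVP against 55.8 kcal/mol at ωB97M-V/def2-TZVP, 0.3 kcal/mol apart; with the median added 55.2 kcal/mol, 0.6 kcal/mol apart: within the allowance; on this step the median added makes the miss larger, not smaller. This step belongs to the 217 steps counted.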